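`C[C:2]#[N+:6][C-:9](Cl)[CH:3]=[CH2:8]`

Your bonds for today are C2-C8, C9-C3 and C3-C8, and you can read them off this reaction: `C[C:2]#[N+:6][C-:9](Cl)[CH:3]=[CH2:8]>>C[C:2]1=[N:6][C:9](Cl)=[CH:3][CH2:8]1`. C2-C8 forms and closes the ring, C9-C3 rises to a double bond, and C3-C8 drops to a single bond; alongside them, C2-N6 drops from a triple to a double bond. The product, `CC1=NC(Cl)=CC1`, has a five-membered ring. Now look at the partner reaction: `CO[C-:9]([CH:3]=[CH2:8])[N+:6]#[C:2]C>>CO[C:9]1=[CH:3][CH2:8][C:2](C)=[N:6]1`.

What has changed? One group: the chloro member carries chlorine on C9, and the methoxy member carries a methoxy group there. Where does that group sit relative to the reacting atoms? Directly on C9, one end of C9-C3, with C3 between C9 and C8 and N6 between C9 and C2. So you have two open questions: what does the swap do to the barrier, and what do you find at each transition state?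

Let us agree on terms for the energies: energies are given in electronic energy at ωB97M-V/def2-TZVP//B3LYP-D3(BJ)/def2-SVP in the gas phase, unless something else is named, and a barrier is counted from the reactant at its lowest located minimum. In the calculation, from the methoxy member to the chloro member the barrier in electronic energy above the reactant at its lowest located minimum at ωB97M-V/def2-TZVP//B3LYP-D3(BJ)/def2-SVP in the gas phase goes up by 2.1 kcal/mol, from 7.8 kcal/mol to 9.9 kcal/mol.

Now turn to the transition states, with one more convention: bond orders are Wiberg bond orders in the IAO basis and charges are IAO charges, at B3LYP-D3(BJ)/def2-SVP. How far along are they? The transition state is early in both members. Take C2-C8, the bond that forms, and ask how long it is at each saddle point. In the optimised structures, C2-C8 at the transition state of the methoxy member, 2.47 Å, and that bond at the transition state of the chloro member, 2.45 Å, are about the same. Now its end at C8: what charge sits there? The calculation puts -0.29 e on C8 at the transition state of the methoxy member and -0.31 e on C8 at the transition state of the chloro member.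

Where does each step end? The reaction energy in electronic energy between the separate, relaxed molecules of the two sides at ωB97M-V/def2-TZVP//B3LYP-D3(BJ)/def2-SVP in the gas phase for the methoxy member, -54.4 kcal/mol, is lower than that for the chloro member, -52.0 kcal/mol.

Back to the transition states, then, and to the other end of the new bond, C2. What charge do you find on that atom? The charge on C2 at the transition state of the methoxy member, 0.01 e, is more negative than that at the transition state of the chloro member, 0.06 e. Does the charge on C2 go along with the barrier here?

In this pair the lower barrier in electronic energy above the reactant at its lowest located minimum at ωB97M-V/def2-TZVP//B3LYP-D3(BJ)/def2-SVP in the gas phase goes with the less positive charge on C2 at the transition state.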